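`COC(=O)[N:3]=[N+:5]=[N-:6].CCC/[CH:4]=[CH:1]/C`

Swap the propyl group on C4 for a dimethoxymethyl group: what does that do to the barrier and to the two bonds that form?

Propyl member: `COC(=O)[N:3]=[N+:5]=[N-:6].CCC/[CH:4]=[CH:1]/C>>CCC[C@@H:4]1[N:6]=[N:5][N:3](C(=O)OC)[C@H:1]1C`. Dimethoxymethyl member: `COC(=O)[N:3]=[N+:5]=[N-:6].COC(OC)/[CH:4]=[CH:1]/C>>COC(=O)[N:3]1[N:5]=[N:6][C@@H:4](C(OC)OC)[C@@H:1]1C`. The azide `COC(=O)[N:3]=[N+:5]=[N-:6]` is common to both, and the alkenes are `C/[CH:1]=[CH:4]/CCC` and `C/[CH:1]=[CH:4]/C(OC)OC`. Reading the drawings: N3, which carries the methoxycarbonyl group, bonds to C1, and N6 bonds to C4, so a five-membered ring closes through N5. N3-C1 and N6-C4 are the new bonds; C1-C4 drops to a single bond, and so does N3-N5. C1 keeps its methyl group in both members. The group that varies sits directly on C4, a reacting atom. The atom bonded to C4 there is, in one member, a carbon carrying two methoxy oxygens and, in the other, a methylene of the propyl chain.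

Open points, for later me: how high does each member's barrier come out? How long is N6-C4 at each saddle point, with the group right on C4? Does N3-C1, at the neighbouring carbon, respond as well? Where does each member's step end?

Energies next, and one convention for all of them: the level is ωB97M-V/def2-TZVP//B3LYP-D3(BJ)/def2-SVP in the gas phase, the energies are given in electronic energy and a barrier is counted from the separated molecules, unless something else is named. On the barrier, the calculation says that from the dimethoxymethyl member to the propyl member the barrier in electronic energy above the separated molecules at ωB97M-V/def2-TZVP//B3LYP-D3(BJ)/def2-SVP in the gas phase goes down by 1.5 kcal/mol, from 21.8 kcal/mol to 20.3 kcal/mol.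

Now the saddle points, taken bond by bond. The group stands on C4. The bond to ask about next is N6-C4. In the optimised structures, N6-C4 at the transition state of the propyl member, 2.15 Å, is shorter than that bond at the transition state of the dimethoxymethyl member, 2.21 Å. Then the bond at the neighbouring carbon, C1: N3-C1 at the transition state of the propyl member, 2.22 Å, is longer than that bond at the transition state of the dimethoxymethyl member, 2.18 Å. Inside the propyl member, N6-C4 at the transition state of the propyl member, 2.15 Å, is shorter than N3-C1, 2.22 Å. The dimethoxymethyl member shows lengths of 2.18 Å for N3-C1 and 2.21 Å for N6-C4 at the transition state of the dimethoxymethyl member.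

Lengths are one view. Bond orders are Wiberg bond orders in the IAO basis, at B3LYP-D3(BJ)/def2-SVP. How far has each bond come in those terms? The two members are about the same in the share of its change in bond order that N3-C1 has made and the share of its change in bond order that N6-C4 has made, all at the transition state. And where on the path do the saddle points stand? The transition state is early in both members.

Now the end of the step, with the ring closed: the reaction energy in electronic energy between the separate, relaxed molecules of the two sides at ωB97M-V/def2-TZVP//B3LYP-D3(BJ)/def2-SVP in the gas phase for the dimethoxymethyl member, -34.2 kcal/mol, and that for the propyl member, -34.0 kcal/mol, are about the same. Last check, the two barriers from the method that made the geometries: the barrier in electronic energy above the separated molecules at B3LYP-D3(BJ)/def2-SVP in the gas phase for the dimethoxymethyl member, 14.6 kcal/mol, is higher than that for the propyl member, 13.0 kcal/mol.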